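`CC(=O)[N-:8]/[N+:6](C)=[N:4]/C.C/[CH:3]=[CH:9]/CC#N>>CC(=O)[N:8]1[N:6](C)[N:4](C)[C@H:9](CC#N)[C@H:3]1C`

`CC(=O)[N-:8]/[N+:6](C)=[N:4]/C.CO/[CH:9]=[CH:3]/C>>CO[C@@H:9]1[N:4](C)[N:6](C)[N:8](C(C)=O)[C@H:3]1C`

Taken from left to right as drawn, the one reaction is a 1,3-dipolar cycloaddition of an azimine to an alkene and so is the other.

The single change between the two structures is the group on C9 of the alkene: a cyanomethyl group in the cyanomethyl member, a methoxy group in the methoxy member. The left-hand side of each reaction holds two molecules. One is the azimine, a chain of N4, N6 and N8 with a positive formal charge on N6, a negative one on N8, a methyl group on each of N4 and N6, and an acetyl group on N8. The other is the alkene, with a double bond between C3 and C9 and a methyl group on C3. The right-hand side holds one molecule, a saturated five-membered ring of N4, N6, N8, C3 and C9 that bears no formal charges. In both reactions N4-C9 forms and N8-C3 forms, and these two new bonds close the ring. N4-N6 drops to a single bond, and C9-C3 drops to a single bond. The changed group sits on C9, an atom whose bonds change, on both sides of each reaction. In the methoxy member its oxygen is bonded to C9; in the cyanomethyl member a methylene carbon is bonded to C9, and the cyano group stands on that carbon.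

The same structures, optimised at B3LYP-D3(BJ)/def2-SVP, are used for both kinds of energy, and the harmonic frequencies come from that level; for both members the reaction energy is taken between the separate, relaxed molecules of the two sides, right-hand side less left-hand side; what is compared throughout is the reaction energy at B3LYP-D3(BJ)/def2-SVP in the gas phase; a difference of 1.0 kcal/mol or less is too close to call; above that, the lower reaction energy is the more negative or less positive one; the conditions behind a free energy are an ideal gas at 1 atm for each molecule, and 298.15 K; a product that is one molecule has less free motion than the two reactants had, and only the free energy counts that loss of entropy.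

The cyanomethyl member has a reaction energy of -48.0 kcal/mol in electronic energy, the methoxy member one of -44.8 kcal/mol; the two differ by 3.2 kcal/mol, with the cyanomethyl member the lower.

In free energy the reaction energy of the cyanomethyl member is -28.2 kcal/mol and that of the methoxy member -25.8 kcal/mol, so that the cyanomethyl member lies 2.4 kcal/mol lower.

The methoxy member's reaction energy less the cyanomethyl member's equals the energy of an exchange on paper, in which the methoxy member's reaction runs forwards and the cyanomethyl member's backwards.

On going from electronic energy to free energy the reaction energy of the cyanomethyl member shifts by +19.8 kcal/mol, the one of the methoxy member by +19.0 kcal/mol; the difference between the two changes by 0.8 kcal/mol, from +3.2 kcal/mol to +2.4 kcal/mol.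

For 289 pairs from 214 reactions of the class, a reaction energy shifts by 19.2 kcal/mol in the median, a difference by 0.6 kcal/mol (sizes only); eight in ten differences change by 1.0 kcal/mol at most; a lower member is named in electronic energy in 224 pairs; in free energy that member stays lower in 208, gives way in none, and the call is too close in 16; this pair was itself counted.

If a further pair from the class is to be judged, the difference in electronic energy serves as the estimate in free energy, to within 1.0 kcal/mol eight times out of ten; in 208 of the 224 ranked pairs the lower member stays the same; for a single reaction energy the median shift is 19.2 kcal/mol, two times the difference's 0.6 kcal/mol or more; whether the harmonic treatment is right in itself, these counts do not say.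

This pair: a change of 0.8 kcal/mol in the difference, within the 1.0 kcal/mol that covers eight pairs in ten; and the cyanomethyl member keeps the lower reaction energy from electronic energy to free energy.

How often such an estimate holds was counted on some computed cases of the class; for further cases it may hold less often.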